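What can be said before any energy is asked for? The structures come first: `COc1ccc([NH2+:1][BH3-:8])cc1.C[N:5]=[CH2:4]>>COc1ccc([NH:1][BH2:8])cc1.C[NH:5][CH3:4]`. On the left, N1 bears a benzene ring with a methoxy group para to it, and also H1 and B8, with a formal positive charge on N1 and a formal negative charge on B8. B8 holds H8 and two other hydrogens. In the second molecule, N5 bears a methyl group and is doubly bonded to C4, a methylene end. Reading across the arrow, H1 ends on N5 and H8 ends on C4. H1-N5 and H8-C4 form, H1-N1 and B8-H8 break, and C4-N5 drops to a single bond.

The step drawn here, read from left to right, is a transfer of two hydrogens from an amine borane to an imine.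

What has to be known next? How high is the barrier, and how far does that number depend on the level behind it? The saddle point and the minima on both sides were optimised at B3LYP-D3(BJ)/def2-SVP, in gas phase; every other level named below is a single point on those geometries. Unless something else is named, barriers are counted from the separated molecules and given in electronic energy, in the gas phase, at B3LYP-D3(BJ)/def2-SVP. The calculation finds a barrier that comes to 2.4 kcal/mol in electronic energy above the separated molecules at B3LYP-D3(BJ)/def2-SVP in the gas phase. Between the two sides stands a reaction energy of -34.3 kcal/mol in electronic energy between the separate, relaxed molecules of the two sides at B3LYP-D3(BJ)/def2-SVP in the gas phase.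

Can one level be trusted on its word? What happens if the basis set alone is exchanged? B3LYP-D3(BJ)/6-31G(d) keeps the functional. Its single points bring a barrier that comes to 5.1 kcal/mol in electronic energy above the separated molecules at B3LYP-D3(BJ)/6-31G(d)//B3LYP-D3(BJ)/def2-SVP in the gas phase, and with it a reaction energy of -33.0 kcal/mol in electronic energy between the separate, relaxed molecules of the two sides at B3LYP-D3(BJ)/6-31G(d)//B3LYP-D3(BJ)/def2-SVP in the gas phase. Set against B3LYP-D3(BJ)/def2-SVP, B3LYP-D3(BJ)/6-31G(d)//B3LYP-D3(BJ)/def2-SVP raises the barrier, counted from the separated molecules, by 2.7 kcal/mol; both barriers are in electronic energy in the gas phase.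

And if the functional alone is exchanged? ωB97X-D/def2-SVP keeps the basis set of the geometry's level. Here the step shows a barrier that comes to 5.0 kcal/mol in electronic energy above the separated molecules at ωB97X-D/def2-SVP//B3LYP-D3(BJ)/def2-SVP in the gas phase, beside a reaction energy of -36.1 kcal/mol in electronic energy between the separate, relaxed molecules of the two sides at ωB97X-D/def2-SVP//B3LYP-D3(BJ)/def2-SVP in the gas phase. Set against B3LYP-D3(BJ)/def2-SVP, ωB97X-D/def2-SVP//B3LYP-D3(BJ)/def2-SVP raises the barrier, counted from the separated molecules, by 2.6 kcal/mol; both barriers are in electronic energy in the gas phase.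

What remains is a level with both exchanged, M06-2X/def2-TZVP. Its single points yield a barrier that comes to 10.1 kcal/mol in electronic energy above the separated molecules at M06-2X/def2-TZVP//B3LYP-D3(BJ)/def2-SVP in the gas phase, beside a reaction energy of -34.1 kcal/mol in electronic energy between the separate, relaxed molecules of the two sides at M06-2X/def2-TZVP//B3LYP-D3(BJ)/def2-SVP in the gas phase. Set against B3LYP-D3(BJ)/def2-SVP, M06-2X/def2-TZVP//B3LYP-D3(BJ)/def2-SVP raises the barrier, counted from the separated molecules, by 7.7 kcal/mol; both barriers are in electronic energy in the gas phase.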